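The ring to look at is the one that the reacting atoms form at the saddle point of `C[NH:3][C:6](C)(C)[CH3:4].CC[CH:5]=[O:9]>>C[C:6](C)=[CH2:4].CC[CH:5]([OH:9])[NH:3]C`: six atoms, running N3, C5, O9, H4, C4, C6 and back to N3. On the left stand an amine and an aldehyde. The nitrogen N3 carries a methyl group, its own hydrogen and the carbon C6. C6 holds two further methyl groups and C4, the methyl carbon that bears H4. In the aldehyde, C5 is doubly bonded to O9 and carries an ethyl group.

Two bonds form, N3-C5 and H4-O9, and two break, C4-H4 and C6-N3. C5-O9 drops to a single bond, and C6-C4 rises to a double bond. Reading the right side, the nitrogen has left C6 and sits on C5, still with its methyl group and its own hydrogen, while H4 has passed from C4 to O9. The four-carbon group of the amine leaves as an alkene, and C5 ends up carrying both nitrogen and a hydroxyl group.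

The saddle point and the minima on both sides were optimised at B3LYP-D3(BJ)/def2-SVP, in gas phase. Every other level here is a single point on those structures. A barrier in a paper always belongs to some level, and that leaves two questions for anyone planning around one. How high is this barrier at each level? And how far apart do the levels put it?

Barriers are counted from the separated molecules; unless something else is named they are given in electronic energy, in the gas phase, at B3LYP-D3(BJ)/def2-SVP. The geometry's own level assigns this step a barrier of 42.8 kcal/mol in electronic energy above the separated molecules at B3LYP-D3(BJ)/def2-SVP in the gas phase. Strip off the dispersion term and the step carries a barrier of 51.5 kcal/mol in electronic energy above the separated molecules at B3LYP/def2-SVP//B3LYP-D3(BJ)/def2-SVP in the gas phase. Next comes a barrier of 48.0 kcal/mol in electronic energy above the separated molecules at M06-2X/def2-TZVP//B3LYP-D3(BJ)/def2-SVP in the gas phase. The remaining level assigns a barrier of 48.7 kcal/mol in electronic energy above the separated molecules at ωB97M-V/def2-TZVP//B3LYP-D3(BJ)/def2-SVP in the gas phase.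

The two sides of the step also differ in energy, and the same levels can be read for that gap. The geometry's own level assigns a reaction energy of 7.0 kcal/mol in electronic energy between the separate, relaxed molecules of the two sides at B3LYP-D3(BJ)/def2-SVP in the gas phase. The level with the dispersion term stripped off carries a reaction energy of 5.4 kcal/mol in electronic energy between the separate, relaxed molecules of the two sides at B3LYP/def2-SVP//B3LYP-D3(BJ)/def2-SVP in the gas phase. Next stands a reaction energy of 4.6 kcal/mol in electronic energy between the separate, relaxed molecules of the two sides at M06-2X/def2-TZVP//B3LYP-D3(BJ)/def2-SVP in the gas phase. The remaining level assigns a reaction energy of 6.2 kcal/mol in electronic energy between the separate, relaxed molecules of the two sides at ωB97M-V/def2-TZVP//B3LYP-D3(BJ)/def2-SVP in the gas phase.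

Now back to the barrier, with each level set against the geometry's own. At B3LYP-D3(BJ)/def2-SVP, in electronic energy, the D3(BJ) dispersion term lowers the barrier, counted from the separated molecules, by 8.7 kcal/mol. Going on through the levels in the same order, in electronic energy in the gas phase, the change from B3LYP-D3(BJ)/def2-SVP to M06-2X/def2-TZVP//B3LYP-D3(BJ)/def2-SVP raises the barrier, counted from the separated molecules, by 5.3 kcal/mol. For the remaining level, in electronic energy in the gas phase, the change from B3LYP-D3(BJ)/def2-SVP to ωB97M-V/def2-TZVP//B3LYP-D3(BJ)/def2-SVP raises the barrier, counted from the separated molecules, by 5.9 kcal/mol.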